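`Fc1c(F)c(F)c([N:3]=[N+:4]=[N-:6])c(F)c1F.C/[CH:5]=[CH:7]/C`

What does "the barrier" of this saddle point amount to, and which number belongs to which choice of energy and starting point?

The ring in which the bonds change holds five atoms, N3, N4, N6, C5 and C7, as the reaction shows: `Fc1c(F)c(F)c([N:3]=[N+:4]=[N-:6])c(F)c1F.C/[CH:5]=[CH:7]/C>>C[C@H:5]1[N:3](c2c(F)c(F)c(F)c(F)c2F)[N:4]=[N:6][C@@H:7]1C`. As drawn, from left to right, this step is a 1,3-dipolar cycloaddition of an azide to an alkene. N4 is the middle nitrogen, bonded to N3 and N6. N3 carries the pentafluorophenyl group, and C5 and C7 each carry a methyl group. The new bonds are N3-C5 and N6-C7, C5-C7 drops to a single bond, and N3-N4 drops to a single bond.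

Three questions are open. How high does the saddle point stand? How does that height change from one kind of energy to the next? From which minimum is it counted?

The setting, unless another is named: electronic energy, ωB97M-V/def2-TZVP//B3LYP-D3(BJ)/def2-SVP, the gas phase, with a barrier measured from the separated molecules. The calculation places the saddle point at a barrier of 17.2 kcal/mol above the separated molecules, in electronic energy at ωB97M-V/def2-TZVP//B3LYP-D3(BJ)/def2-SVP in the gas phase.

The kinds of energy come in turn. Next comes a barrier of 18.4 kcal/mol above the separated molecules, in electronic energy with zero-point energy at ωB97M-V/def2-TZVP//B3LYP-D3(BJ)/def2-SVP in the gas phase. The enthalpy of activation is the heat taken up at constant pressure in going from the reactants to the transition state. For this quantity the saddle point stands at a barrier of 17.9 kcal/mol above the separated molecules, in enthalpy at ωB97M-V/def2-TZVP//B3LYP-D3(BJ)/def2-SVP in the gas phase. The barrier, counted from the separated molecules, moves by 0.7 kcal/mol when enthalpy takes the place of electronic energy at B3LYP-D3(BJ)/def2-SVP in the gas phase: the two values count as about the same.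

Free energy is the next kind, and here the saddle point has a barrier of 30.4 kcal/mol above the separated molecules, in free energy (harmonic, 1 atm) at ωB97M-V/def2-TZVP//B3LYP-D3(BJ)/def2-SVP in the gas phase. The barrier, counted from the separated molecules, rises by 13.2 kcal/mol when free energy (harmonic, 1 atm) takes the place of electronic energy at B3LYP-D3(BJ)/def2-SVP in the gas phase. The treatment of the low modes gives a barrier of 31.5 kcal/mol above the separated molecules, in free energy (low modes after Grimme, 1 atm) at ωB97M-V/def2-TZVP//B3LYP-D3(BJ)/def2-SVP in the gas phase. The standard state is the final choice, and the harmonic treatment then gives a barrier of 28.6 kcal/mol above the separated molecules, in free energy (harmonic, 1 M) at ωB97M-V/def2-TZVP//B3LYP-D3(BJ)/def2-SVP in the gas phase. With the low modes treated as well, the figure is a barrier of 29.6 kcal/mol above the separated molecules, in free energy (low modes after Grimme, 1 M) at ωB97M-V/def2-TZVP//B3LYP-D3(BJ)/def2-SVP in the gas phase.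

From where is the count made? A second count places the saddle point at a barrier of 22.7 kcal/mol above the complex of the two partners, in electronic energy at ωB97M-V/def2-TZVP//B3LYP-D3(BJ)/def2-SVP in the gas phase. The free-energy counterpart is a barrier of 24.4 kcal/mol above the complex of the two partners, in free energy (low modes after Grimme, 1 M) at ωB97M-V/def2-TZVP//B3LYP-D3(BJ)/def2-SVP in the gas phase. Counted from the complex of the two partners the barrier in electronic energy at B3LYP-D3(BJ)/def2-SVP in the gas phase is 6.9 kcal/mol higher than counted from the separated molecules. The depth of the complex is no sharp number here: in a double-zeta basis close partners borrow each other's basis functions, and that lowers both the complex and the transition state by a few kcal/mol against the separated molecules.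

Where does the step lead? The path ends at the five-membered ring `C[C@@H]1[C@@H](C)N=NN1c1c(F)c(F)c(F)c(F)c1F`. The step has a reaction energy of -21.9 kcal/mol between the minima at the two ends of the path, in electronic energy at B3LYP-D3(BJ)/def2-SVP in the gas phase. The path shows a reaction energy of -26.8 kcal/mol between the minima at the two ends of the path, in electronic energy at ωB97M-V/def2-TZVP//B3LYP-D3(BJ)/def2-SVP in the gas phase.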